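How do these two molecules join into one ring, and how high is the barrier on the way: `FC(F)(F)[C:1]#[N+:2][O-:7].COC(=O)[C:9](Cl)=[CH2:6]>>COC(=O)[C@:9]1(Cl)[C:1](C(F)(F)F)=[N:2][O:7][CH2:6]1`?

Start with the bonds. Two have to be made, C1-C9 and O7-C6. None has to break outright, but two drawn multiple bonds give up part of their order: C9-C6 drops to a single bond, and C1-N2 drops to a double bond. O7-N2 is drawn as a single bond on both sides of the arrow.

Now look at what carries those atoms. The first partner, `[O-:7][N+:2]#[C:1]C(F)(F)F`, is a nitrile oxide. Its C1 bears the trifluoromethyl group and is triple-bonded to N2, N2 has the formal plus charge, and O7 has the formal minus charge. The second partner, `[CH2:6]=[C:9](Cl)C(=O)OC`, is an alkene with two quite different ends. C6 is a bare methylene end, while C9 carries a chlorine atom and the methyl ester group.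

The product, `COC(=O)[C@@:9]1(Cl)[CH2:6][O:7][N:2]=[C:1]1C(F)(F)F`, tells you which end meets which. C9 is bonded to C1, and the methylene carbon C6 is bonded to O7. Walk round its ring and you pass C9, C1, N2, O7, C6 and return to C9, so the drawn ring has five members. The nitrile oxide supplies three of them, and the alkene supplies two. The formal charges on N2 and O7 are gone, and C9 now has four different neighbours: chlorine, the ester carbon, C1 and C6. The trifluoromethyl group, the chlorine atom and the ester group stay where they were, and C6 keeps both its hydrogens. C1-C9 and O7-C6 form in the same step. In the optimised transition state the ester carbonyl group is s-cis to the C9-C6 double bond, and the reacting atoms form a ring of five atoms.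

No structure was relaxed in a solvent: each number there rests on single points at the gas-phase geometries and is set against the gas phase; energies are electronic, at B3LYP-D3(BJ)/def2-SVP, the barrier counted from the complex of the two partners; 0.5 kcal/mol or less counts as about the same.

In the calculation, the step has a barrier of 15.5 kcal/mol in the gas phase.

Acetonitrile raises the barrier by 0.5 kcal/mol in the conductor-like model and raises it by 0.6 kcal/mol in SMD: the first counts as about the same as in the gas phase.

Toluene raises the barrier by 0.2 kcal/mol in the conductor-like model and raises it by 0.6 kcal/mol in SMD: the first counts as about the same as in the gas phase.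

Between the two solvents in the conductor-like model the barrier differs by 0.3 kcal/mol, which counts as about the same.

The charges are IAO charges.

The labelled atoms are C1, N2, O7, C6 and C9, the atoms of the drawn ring, and at them C1-C9 and O7-C6 form, C9-C6 drops to a single bond and C1-N2 drops to a double bond.

The labelled atoms bear 0.23 e less charge, whatever its sign, at the transition state than at the reactant end of the path.

Of every 100 steps computed alike whose labelled atoms bear over 0.10 e less charge, signs aside, at the transition state, acetonitrile in the conductor-like model lowers the barrier in 31, leaves it about the same in 38 and raises it in 31: this step is one of the 38 with about the same barrier; in SMD acetonitrile raises this step's barrier.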